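I start with what sits on the reacting atoms of `CS[C:9](=[S:2])[O:8][CH2:5][CH2:7]c1ccccc1F`. C7 carries a fluorophenyl ring with its fluorine ortho, and it also carries H7. C5 is a methylene carbon, bound to C7 on one side and to O8 on the other. O8 links C5 to C9. C9 bears S2 as a thiocarbonyl sulfur, and it also bears a methylthio group. That gives me the whole step: `CS[C:9](=[S:2])[O:8][CH2:5][CH2:7]c1ccccc1F>>CS[C:9]([SH:2])=[O:8].Fc1ccccc1[CH:7]=[CH2:5]`. The step drawn here, read from left to right, is a Chugaev elimination.

Now the bonds. H7-S2 forms. H7-C7 breaks. C5-O8 breaks. C9-S2 drops to a single bond. O8-C9 rises to a double bond. C7-C5 rises to a double bond. I trace the loop: S2, C9, O8, C5, C7, H7 and back to S2. The reacting atoms make a ring of six atoms at the transition state. One product keeps C7, C5 and the ring. The other keeps C9, O8, S2 and H7.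

Here one would reason from the structures alone. The forecaster reasoned that the double bond forming between C7 and C5 would be conjugated with the ring. It reasoned that this conjugation should ease the barrier. The forecaster expected the hydrogen transfer to S2 to run ahead of the cleavage of C5-O8. A single smooth stage through one transition state should follow, and that transition state should be central.

I turn to the calculation. What follows is electronic energy at B3LYP-D3(BJ)/def2-SVP in the gas phase wherever nothing else is named, with each barrier counted from the minimum at the reactant end of the path. By bond order is meant the Wiberg bond order in the IAO basis.

My eyes go to H7-S2, H7-C7 and C5-O8. 2% into the stretch of the path in which the bonds change, the electronic energy at B3LYP-D3(BJ)/def2-SVP in the gas phase stands at 20.8 kcal/mol above the minimum at the reactant end of the path; H7-S2 is 2.24 Å long (bond order 0.05), H7-C7 is 1.10 Å long (0.87), C5-O8 is 1.53 Å long (0.85).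

Where does the transition state lie? The transition state lies at 52% of the stretch of the path in which the bonds change.

What do H7-S2, H7-C7 and C5-O8 look like there? 52% into the stretch of the path in which the bonds change, the electronic energy at B3LYP-D3(BJ)/def2-SVP in the gas phase stands at 40.2 kcal/mol above the minimum at the reactant end of the path; H7-S2 is 1.77 Å long (bond order 0.35), H7-C7 is 1.27 Å long (0.54), C5-O8 is 2.00 Å long (0.36).

Which bond is further along at that point? At the transition state, H7-S2 is less advanced than C5-O8. C5-O8 is further along than H7-C7 at the transition state.

I track each of the three bonds along the stretch. C5-O8 reaches half of its change at 46% of the stretch of the path in which the bonds change; H7-C7 reaches half of its change at 54% of that stretch; H7-S2 reaches half of its change at 56% of that stretch.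

Now the sequence. The blind forecast that H7-S2 would change before C5-O8 along the path has the numbers leaning against it: they put C5-O8 ahead, though not by enough on every measure for a firm call.

The blind forecast that the transition state would be central holds: judged by how far the bond changes have come at the transition state, 46% on average (under 40% early, over 60% late), the transition state is central; the per cent of the stretch says where it lies on the way, which is another measure.

How many stages does the path have? The blind forecast that the path would run in one stage holds: along the path the bonds change in one stage.

How high is the pass? The calculation gives a 45.7 kcal/mol barrier in electronic energy above the minimum at the reactant end of the path at ωB97M-V/def2-TZVP//B3LYP-D3(BJ)/def2-SVP in the gas phase. Beside it stands a 40.2 kcal/mol barrier in electronic energy above the minimum at the reactant end of the path at B3LYP-D3(BJ)/def2-SVP in the gas phase. The blind forecast of 32.0 kcal/mol for the barrier in electronic energy above the minimum at the reactant end of the path at B3LYP-D3(BJ)/def2-SVP in the gas phase came out 8.2 kcal/mol too low.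

I look again at H7-S2, H7-C7 and C5-O8. 99% into the stretch of the path in which the bonds change, the electronic energy at B3LYP-D3(BJ)/def2-SVP in the gas phase stands at 20.8 kcal/mol above the minimum at the reactant end of the path; H7-S2 is 1.35 Å long (bond order 0.91), H7-C7 is 1.96 Å long (0.05), C5-O8 is 2.34 Å long (0.05). The point at 99% of that stretch is not the path's end: its energy stands 14.5 kcal/mol above the minimum at the product end of the path. I close on a reaction energy of 6.3 kcal/mol in electronic energy between the minima at the two ends of the path at B3LYP-D3(BJ)/def2-SVP in the gas phase.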